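We begin with what is drawn on the board: `C[c:9]1[n:8][n:3][c:10](-c2ccc(cc2)C(Nc2c3c(nc(SCC(N)=O)[nH]3)ncn2)=O)[n:5][n:2]1.CO[CH:6]=[CH2:4]>>c1c(C(Nc2ncnc3c2[nH]c(n3)SCC(N)=O)=O)ccc([C@@:10]23[N:5]=[N:2][C@:9]([C@H:6](OC)[CH2:4]3)([N:8]=[N:3]2)C)c1`.

The reaction is a cycloaddition of an alkene to a tetrazine, as far as the bicycle that still holds nitrogen.

On the left of the arrow stands the substrate, with a six-membered ring of two carbons and four nitrogens. Those carbons are C9 and C10. C9 carries a methyl group, and C10 carries a benzene ring with an amide at its para position. In the methyl vinyl ether, C6 bears the methoxy group and C4 is the terminal methylene carbon. Two bonds form, C10-C4 and C9-C6. In the product, C4-C6 falls to a single bond, and N2-N5 and N3-N8 each rise to a double bond.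

Let us take the forecast before any number goes up. The forecaster was shown the structures, the changing bonds, the method and the questions, but no number. The forecaster reasoned that the methoxy group would push electron density onto C4, so C4 should be the nucleophilic end of the alkene. It expected C4 to attack C10. The forecaster argued that the aryl ring with its amide could help to stabilize negative charge in the tetrazine ring. It thought the methyl group on C9 would donate electrons and hinder slightly. The forecaster expected C9-C6 to lag behind C10-C4, with positive charge on C6 stabilized by the oxygen lone pair. The forecast therefore would have C10-C4 clearly the shorter of the two distances at the transition state.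

For the height, the forecaster reasoned that the ring would have to pucker into a boat and the alkene would have to bend. It expected orbital interaction to repay this distortion only in part. The forecaster assumed that contacts between the partners would be partly lost at the top of the climb. It thought the aryl and amide substituents would add some activation and that the methyl group would slightly offset it.

Now we turn to the calculation.

Both energies and geometries were taken from a neural network potential, OrbMol v2. The potential was fitted to ωB97M-V/def2-TZVPD. Energies and geometries both include a correction from a small network taught on similar steps at the potential's target DFT level.

Counting starts at the complex of both partners, with gas-phase electronic energy.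

What height does the step reach? The calculation puts it at a 21.3 kcal/mol barrier. Only one starting conformer and arrangement of the partners was followed.

The blind forecast of 16.0 kcal/mol for the barrier lay 5.3 kcal/mol too low.

The step as drawn carries a -13.4 kcal/mol reaction energy, between the path's two minima. In the product we find a C10-C4 distance of 1.55 Å at the end of the path and a C9-C6 distance of 1.56 Å at the product end of the path.

Bond orders (Wiberg) and charges are those of GFN2-xTB. We turn to the saddle point, and to the alkene carbons, which show a bond order of 1.45 for C4-C6 at the saddle point. The two nitrogen-nitrogen bonds in the ring show a bond order of 1.54 for N2-N5 and a bond order of 1.56 for N3-N8. Around C10 we find a bond order of 1.19 for N5-C10 and a bond order of 1.17 for C10-N3. Around C9 we find a bond order of 1.26 for C9-N2 and a bond order of 1.26 for C9-N8.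

That leaves the two new bonds. At the aryl-bearing carbon we have a bond order of 0.41 for C10-C4 and a C10-C4 distance of 1.98 Å at the saddle.

The guess of 2.07 Å for C10-C4 lay 0.09 Å too long.

At the methyl-bearing carbon we have a bond order of 0.22 for C9-C6 and a C9-C6 distance of 2.30 Å at the saddle.

The guess of 2.42 Å for C9-C6 was 0.12 Å too long.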